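A: The forecaster saw the structures, the bonds that change, the level, the medium and what was asked. It saw no number of the calculation.

B: Then give me the structures.

A: `n1ccc2c(c1)OC(C)([C@@H:8]([O:5][C:9](=[O:3])C)[C@@H:4]2N1CCCC1=O)C>>[OH:3][C:9](=[O:5])C.CC1(C)Oc2cnccc2[C:4](N2CCCC2=O)=[CH:8]1`

This is a loss of acetic acid from an acetate.

B: What can be read off the drawing?

A: C8 carries the acetate through O5. C4 carries H4, the ring amide nitrogen and the pyridine ring. Between the two sides, O3-H4 forms, O5-C8 breaks and C4-H4 breaks. In the product C4 and C8 share a double bond, while C9-O3 has gone from double to single and C9-O5 from single to double.

B: How did the forecaster reason from there?

A: The forecaster reasoned that cleavage of O5-C8 should run ahead of the hydrogen transfer. It expected C8 to carry developing positive charge and the acetate unit to carry negative charge. The forecaster judged that the quaternary carbon beside C8 should offer little stabilisation. It expected a stretched O5-C8 in the transition structure, with ion-pair-like character.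

B: And the other side of the new double bond?

A: The forecaster thought that C4 should be activated. It reasoned that the pyridine ring should make H4 more acidic. It expected C4-H4 to be only moderately elongated at the saddle point. The forecaster argued that the lactam nitrogen and the aryl ring should both conjugate with the emerging double bond. It expected this to lower the barrier moderately. It judged the entropy cost to be small for a rigid ring.

B: What stands against that?

A: The source of the energies and coordinates is OrbMol v2, which is a neural network potential. The potential imitates ωB97M-V in def2-TZVPD. Every electronic energy holds a correction from a small network taught on like steps at the potential's target DFT level. Gas-phase free energy (1 atm, 298 K, low modes after Grimme) is meant, measured from the starting minimum.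

B: How high is the climb?

A: This step has a barrier that comes to 41.0 kcal/mol. The blind forecast of 41.0 kcal/mol for the barrier turned out right to the printed digit. The path was followed from one starting conformer.

B: And the balance of the step?

A: Across it stands an energy change of -4.9 kcal/mol between the path's two minima, with the products still together as one complex.

B: Now the breaking carbon-oxygen bond.

A: Side by side, the two pictures show O5-C8 at 1.43 Å at the path's reactant end and O5-C8 at 1.82 Å at the saddle point. The guess of 2.15 Å for O5-C8 proved 0.33 Å too long.

B: What does the bonding look like at that saddle point?

A: Wiberg bond orders were computed with GFN2-xTB. The saddle point carries an O5-C8 bond order of 0.49 at the transition state and a C8-C4 bond order of 1.25.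

B: And inside the acetate unit?

A: There the transition state shows a C9-O3 bond order of 1.38 and a C9-O5 bond order of 1.44.

B: Where does H4 stand?

A: Its new partner O3 appears with O3-H4 measuring 1.16 Å at the transition state and an O3-H4 bond order of 0.51. The product has an O3-H4 length of 0.99 Å in the path's last minimum.

B: That leaves the carbon that gives up H4.

A: Its saddle point shows a C4-H4 bond order of 0.30 at the transition state. By bond order C4-H4 is further broken than O5-C8, so the guess that O5-C8 cleavage runs ahead of the hydrogen transfer did not hold. The computed structures hold C4-H4 at 1.09 Å at the path's start and C4-H4 at 1.48 Å in the transition state. The guess of 1.30 Å for C4-H4 ended up 0.18 Å too short. The drawing leaves out a hydrogen bond from the former H4 to a carbonyl oxygen, present at the end. The correction enters the electronic energy only, and the thermal terms are the potential's own.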